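I start with what the two paths share. Both begin from one pair of molecules: `c1ccc([N+:8](=[CH2:6])[O-:2])cc1` and `N#C/[CH:1]=[CH:5]/C#N`. In the molecule with the phenyl ring, that ring is bonded to N8. N8 carries the positive charge, O2 carries the negative one, and C6 is a methylene end double-bonded to N8. In the other molecule, C1 and C5 are joined by a double bond, and each of them carries one cyano group. The two cyano groups stand trans across C1-C5.

Now I work out what has to happen. C6 has to meet C1. O2 has to meet C5. Two bonds form, C6-C1 and O2-C5. The chain of C6, N8 and O2 closes onto C1 and C5, and the product has a ring of five atoms: C1, C6, N8, O2 and C5. C6-N8 drops to a single bond. C1-C5 drops to a single bond.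

Is there, then, a fork? The bonds do not tell the paths apart. I write path 2 down: `c1ccc([N+:8](=[CH2:6])[O-:2])cc1.N#C/[CH:1]=[CH:5]/C#N>>N#C[C@@H:1]1[CH2:6][N:8](c2ccccc2)[O:2][C@H:5]1C#N`. I write path 1 beside it: `c1ccc([N+:8](=[CH2:6])[O-:2])cc1.N#C/[CH:1]=[CH:5]/C#N>>N#C[C@H:1]1[CH2:6][N:8](c2ccccc2)[O:2][C@@H:5]1C#N`. I compare the two product sides atom by atom. The connections are identical. The stereo marks at C1 and C5 are swapped, at both centres at once. As drawn, the two products are mirror images. That is no fork: the two paths are one and the same reaction, which gives both enantiomers. Any gap between their numbers comes only from the shapes of the structures computed, not from the hand drawn.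

That leaves me with open questions. How far along is each transition state? How high is the barrier on each path? Do the two barriers stand apart? What differs between the two saddle points?

I follow path 2 to its transition state. The reacting atoms form a ring of five atoms there. I follow path 1 the same way, and its transition state has a ring of five atoms too.

Next I ask how far the changes have come, and I fix my yardstick: the bond orders are of Wiberg's kind, in the IAO basis and the charges are IAO charges, at B3LYP-D3(BJ)/def2-SVP. I place both saddle points on the way from reactants to product. The transition state is early in both paths.

Now the heights. For these, what follows is electronic energy at ωB97M-V/def2-TZVP on geometries from B3LYP-D3(BJ)/def2-SVP in the gas phase, with each barrier counted from the separated molecules, wherever nothing else is named. I set the two paths side by side. The barrier in electronic energy above the separated molecules at ωB97M-V/def2-TZVP//B3LYP-D3(BJ)/def2-SVP in the gas phase on path 2, 3.5 kcal/mol, and that on path 1, 3.1 kcal/mol, are about the same. How wide is the gap between them? The barrier in electronic energy above the separated molecules at ωB97M-V/def2-TZVP//B3LYP-D3(BJ)/def2-SVP in the gas phase of path 1 and that of path 2 lie 0.4 kcal/mol apart, which counts as about the same. Can I name one path over the other? Path 1 and path 2 lie too close to name a winner, and as they are the same reaction, there is no choice between products in any case.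

I look past the barriers to the products. The reaction energy in electronic energy between the separate, relaxed molecules of the two sides at ωB97M-V/def2-TZVP//B3LYP-D3(BJ)/def2-SVP in the gas phase on path 2, -34.5 kcal/mol, and that on path 1, -34.5 kcal/mol, are about the same.

Then I go back to the two saddle points and take them bond by bond and atom by atom. The two paths are about the same in the C6-C1 distance, the O2-C5 distance, the charge on C6, the charge on O2, the charge on C1 and the charge on C5, all at the transition state.

I end with one more pair of barriers. The barrier in electronic energy above the separated molecules at B3LYP-D3(BJ)/def2-SVP in the gas phase on path 2, -1.7 kcal/mol, and that on path 1, -2.2 kcal/mol, are about the same.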